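`[CH2:7]=[S+:4][O-:6].C[C:8]#[CH:9]`

The ring in which the bonds change here has five atoms: C7, S4, O6, C9 and C8. Three of them come from `[CH2:7]=[S+:4][O-:6]`, a chain in which the methylene carbon C7 is double-bonded to S4 and S4 carries O6. As drawn, this partner has a formal positive charge on S4 and a formal negative charge on O6. The other two ring atoms come from the alkyne `C[C:8]#[CH:9]`, whose triple bond joins C8, the carbon bearing the methyl group, to the terminal carbon C9. The reaction as a whole is `[CH2:7]=[S+:4][O-:6].C[C:8]#[CH:9]>>C[C:8]1=[CH:9][O:6][S:4][CH2:7]1`. It pairs C7 with C8 and O6 with C9, and this discussion concerns that pairing alone. The product `C[C:8]1=[CH:9][O:6][S:4][CH2:7]1` is a neutral ring with the methyl group on C8 and with C9 joined to oxygen.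

Two bonds form, C7-C8 and O6-C9. C7-S4 drops to a single bond, and C8-C9 goes from the triple bond of the alkyne to the double bond of the ring. S4-O6 is drawn as a single bond on both sides of the arrow. The drawn change breaks no connection: S4 stays joined to C7 and O6, and C8 stays joined to C9.

Several questions are open. Where along the path does the transition state lie? How high is the barrier? Do the two new bonds change together or one after the other? And how many stages does the path have?

For the discussion from here on, the level is B3LYP-D3(BJ)/def2-SVP in the gas phase and the energies are given in electronic energy, unless something else is named; a barrier is counted from the complex of the two partners. Bond orders are Wiberg bond orders in the IAO basis.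

Taking the path from the reactant end, the places to look are the two gaps in the ring, one between C7 and C8 and one between O6 and C9. At 4% of the stretch of the path in which the bonds change the electronic energy at B3LYP-D3(BJ)/def2-SVP in the gas phase is 12.3 kcal/mol above the complex of the two partners, with C7-C8 at 2.57 Å (bond order 0.08), O6-C9 at 2.44 Å (0.08).

The next place to look is the top of the climb, and its position on the path comes from the calculation: the transition state comes at 34% of the stretch of the path in which the bonds change. Judged by how far the bond changes have come, the transition state is early. For the height of this saddle point, the calculation finds a barrier in electronic energy above the complex of the two partners at B3LYP-D3(BJ)/def2-SVP in the gas phase that comes to 21.0 kcal/mol, and beside it stands a barrier in electronic energy above the complex of the two partners at ωB97M-V/def2-TZVP//B3LYP-D3(BJ)/def2-SVP in the gas phase that comes to 28.1 kcal/mol.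

Past the top comes the question of sequence, which concerns the two new bonds alone. C7-C8 is half changed at 43% of the stretch of the path in which the bonds change, and O6-C9 is half changed at 52% of that stretch.

On the product side of the top, the same two contacts in the ring are again the place to look. At 76% of the stretch of the path in which the bonds change the electronic energy at B3LYP-D3(BJ)/def2-SVP in the gas phase is 16.7 kcal/mol below the complex of the two partners, with C7-C8 at 1.67 Å (bond order 0.91), O6-C9 at 1.76 Å (0.83).

The number of stages is the last of the open questions. The path has a single stage.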